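Read from the structures as drawn, the two reactions are one and the same rearrangement of a five-membered ring that holds two nitrogen atoms. In the hydrogen member, `[n:1]1[cH:5][cH:2][n:4]([CH3:9])[cH:8]1>>[N:1]1=[CH:5][C@H:2]([CH3:9])[N:4]=[CH:8]1`, a methyl group, C9, stands on the ring nitrogen N4 of the reactant. In the product that methyl group stands on the neighbouring ring carbon C2. Between the two pictures C9-C2 forms and C9-N4 breaks, and at the saddle point C9, C2 and N4 make up a ring of three atoms. The methyl member, `C[c:5]1[n:1][cH:8][n:4]([CH3:9])[cH:2]1>>C[C:5]1=[N:1][CH:8]=[N:4][C@@H:2]1[CH3:9]`, differs in one place. C5 bears a methyl group where the hydrogen member has a hydrogen. C5 itself gains or loses no bond to C9. It is bonded to C2, the atom that receives the migrating group, and to N1.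

From the structures alone, the forecaster reasoned that electron deficiency should build up around N4 and C2 at the saddle point. It reasoned that an electron-releasing methyl group next to that centre should stabilise the bridged arrangement. The forecaster argued that the added group should also stabilise the product, and that this should carry over to the barrier. Against this it expected a penalty from two methyl groups coming close on neighbouring carbons, and it judged that this penalty should be the weaker influence.

For the convention of what comes next, energies are given in electronic energy at ωB97X-D3/def2-TZVP in the gas phase, unless something else is named, and a barrier is counted from the reactant as the data set optimised it. The energies at ωB97X-D3/def2-TZVP are those of the data set of Grambow, Pattanaik and Green; the set checked for each saddle point that the motion of the imaginary mode fits the bonds that change and reports no path followed down from any of them; bond orders, charges and any energy named at B3LYP-D3(BJ)/def2-SVP are ours, on the data set's geometries. On the barriers of the two members: the blind forecast that the methyl member would have the lower barrier does not hold: the barrier in electronic energy at ωB97X-D3/def2-TZVP in the gas phase (above the reactant as the data set optimised it) for the hydrogen member, 68.7 kcal/mol, and that for the methyl member, 68.6 kcal/mol, are about the same. Set against each other, the barrier in electronic energy at ωB97X-D3/def2-TZVP in the gas phase (above the reactant as the data set optimised it) of the methyl member and that of the hydrogen member lie 0.1 kcal/mol apart, which counts as about the same.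

The two transition states can then be compared bond by bond. Throughout, by bond order is meant the Wiberg bond order in the IAO basis, at B3LYP-D3(BJ)/def2-SVP on the data set's geometries. The changed group stands next to C2. The bonds to ask about are C9-C2 and then C9-N4, and the calculation finds that the two members are about the same in the mean share of their change in bond order that the two forming and breaking bonds have made, the share of its change in bond order that C9-C2 has made, the share of its change in bond order that C9-N4 has made and the synchronicity, all at the transition state. On where the saddle point lies between the two sides, the transition state is central in both members.

What remains is the energy of the product side, where the added methyl group sits on one atom of the C5-N1 double bond. The calculation gives a reaction energy of 12.8 kcal/mol in electronic energy at ωB97X-D3/def2-TZVP in the gas phase (between the two sides as the data set optimised them) for the hydrogen member. Beside it the calculation gives a reaction energy of 9.6 kcal/mol in electronic energy at ωB97X-D3/def2-TZVP in the gas phase (between the two sides as the data set optimised them) for the methyl member. With the two members side by side, the reaction energy in electronic energy at ωB97X-D3/def2-TZVP in the gas phase (between the two sides as the data set optimised them) for the methyl member, 9.6 kcal/mol, is lower than that for the hydrogen member, 12.8 kcal/mol.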